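Begin with what hangs on the reacting atoms in `C[C:6]#[N+:2][CH2-:9].COC[C:1]#[C:8]C>>COC[C:1]1=[C:8](C)[CH2:9][N:2]=[C:6]1C`. On the left, N2, with a formal positive charge, stands between C6, which carries a methyl group, and C9, a methylene end with a formal negative charge. In the alkyne, C1 carries a methoxymethyl group and C8 a methyl group.

As drawn, from left to right, this step is a 1,3-dipolar cycloaddition of a nitrile ylide to an alkyne.

Which bonds must form? Two: C6-C1 and C9-C8. They tie the two molecules into a five-membered ring of C1, C8, C9, N2 and C6, and C1-C8, a triple bond in the alkyne, is drawn as a double bond in the product, as is N2-C6, a triple bond in the nitrile ylide. The methoxymethyl group now stands on C1, next to C6 and its methyl group.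

Where was the path located? The saddle point and the minima on both sides were optimised at B3LYP-D3(BJ)/def2-SVP; every other level here is a single point on those geometries.

How high is the barrier where the saddle point was located? Here the level is B3LYP-D3(BJ)/def2-SVP in the gas phase, energies are told in electronic energy and a barrier is measured from the separated molecules, save where something else is named. The calculation finds a 4.5 kcal/mol barrier above the separated molecules, in electronic energy at B3LYP-D3(BJ)/def2-SVP in the gas phase. And the energy of the whole step? For the full change from one side to the other, the computed value is a reaction energy that comes to -93.5 kcal/mol between the separate, relaxed molecules of the two sides, in electronic energy at B3LYP-D3(BJ)/def2-SVP in the gas phase.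

What does a change of basis set alone bring? The first single point is B3LYP-D3(BJ)/6-31G(d), which keeps the functional of the geometry's own level. It yields a 3.4 kcal/mol barrier above the separated molecules, in electronic energy at B3LYP-D3(BJ)/6-31G(d)//B3LYP-D3(BJ)/def2-SVP in the gas phase. From B3LYP-D3(BJ)/def2-SVP to B3LYP-D3(BJ)/6-31G(d)//B3LYP-D3(BJ)/def2-SVP the barrier, counted from the separated molecules, falls by 1.1 kcal/mol; both barriers are in electronic energy in the gas phase. For the whole step it yields a reaction energy that comes to -97.2 kcal/mol between the separate, relaxed molecules of the two sides, in electronic energy at B3LYP-D3(BJ)/6-31G(d)//B3LYP-D3(BJ)/def2-SVP in the gas phase.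

What if that basis set stays and another functional takes over? This single point returns a 5.0 kcal/mol barrier above the separated molecules, in electronic energy at M06-2X/6-31G(d)//B3LYP-D3(BJ)/def2-SVP in the gas phase. From B3LYP-D3(BJ)/def2-SVP to M06-2X/6-31G(d)//B3LYP-D3(BJ)/def2-SVP the barrier, counted from the separated molecules, moves by 0.5 kcal/mol: the two values count as about the same; both barriers are in electronic energy in the gas phase. The whole step stands at a reaction energy that comes to -100.0 kcal/mol between the separate, relaxed molecules of the two sides, in electronic energy at M06-2X/6-31G(d)//B3LYP-D3(BJ)/def2-SVP in the gas phase.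

One level remains, with a functional and a basis set of its own: PBE0-D3(BJ)/def2-TZVP. What does it say of this step? Its single point returns a 6.2 kcal/mol barrier above the separated molecules, in electronic energy at PBE0-D3(BJ)/def2-TZVP//B3LYP-D3(BJ)/def2-SVP in the gas phase, and for the whole step a reaction energy that comes to -99.3 kcal/mol between the separate, relaxed molecules of the two sides, in electronic energy at PBE0-D3(BJ)/def2-TZVP//B3LYP-D3(BJ)/def2-SVP in the gas phase. From B3LYP-D3(BJ)/def2-SVP to PBE0-D3(BJ)/def2-TZVP//B3LYP-D3(BJ)/def2-SVP the barrier, counted from the separated molecules, rises by 1.7 kcal/mol; both barriers are in electronic energy in the gas phase.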